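The forecaster saw the structures, the bonds that change, the level and the medium, and it saw no number of the calculation. The reaction as drawn is `C1COC([S@:8]([S:3][CH3:6])=[O:1])O1>>[CH2:6]=[S:3].C1COC([S:8][OH:1])O1`. As drawn, from left to right, this step is a syn elimination of a thiosulfinate over five centres, giving a thiocarbonyl compound and a sulfenic acid. In the reactant, S8 carries O1, S3 and a ring carbon flanked by two oxygens, and S3 carries C6, a methyl carbon that bears H6. H6-O1 forms, H6-C6 breaks, S3-S8 breaks, C6-S3 rises to a double bond, and S8-O1 drops to a single bond.

The forecaster pictured O1 acting as an internal base on H6, with S3-S8 breaking in the same motion. The forecaster reasoned that a longer, weaker sulfur-sulfur bond should cleave more readily than a sulfur-carbon bond and lower the barrier. Against that, it expected the hydrogen transfer from the methyl group to carry the main cost, mistaking this group for an unactivated one although the hydrogens are α to sulfur. It judged that the thiocarbonyl product and the sulfenic acid would bring little stabilisation. It expected the two ring oxygens to give a mild help by withdrawing electron density from S8. The forecaster concluded that these effects would settle at one estimate for the barrier. The forecaster expected H6 at the saddle point to stand roughly midway between C6 and O1, slightly closer to C6 since O1 would be a good acceptor. It expected S3-S8 to be substantially stretched but not fully broken. It concluded that a hydrogen about half transferred and a sulfur-sulfur bond about half broken would make the transition state central.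

The setting, unless another is named: electronic energy, ωB97M-V/def2-TZVP//B3LYP-D3(BJ)/def2-SVP, the gas phase, with a barrier measured from the minimum at the reactant end of the path. The barrier in electronic energy above the minimum at the reactant end of the path in the gas phase, always with the saddle point and the minima on both sides as optimised at B3LYP-D3(BJ)/def2-SVP, comes to 19.4 kcal/mol at B3LYP-D3(BJ)/def2-SVP, 23.7 kcal/mol at B3LYP/6-31G(d), 28.2 kcal/mol at M06-2X/def2-TZVP, 22.4 kcal/mol at ωB97X-D/def2-SVP and 30.3 kcal/mol at ωB97M-V/def2-TZVP. The blind forecast of 28.0 kcal/mol for the barrier in electronic energy above the minimum at the reactant end of the path at ωB97M-V/def2-TZVP//B3LYP-D3(BJ)/def2-SVP in the gas phase was 2.3 kcal/mol too low. Between the two ends of the step stands a 24.2 kcal/mol reaction energy in electronic energy between the minima at the two ends of the path at ωB97M-V/def2-TZVP//B3LYP-D3(BJ)/def2-SVP in the gas phase. A change of medium is the next question. At B3LYP-D3(BJ)/def2-SVP, in electronic energy, the SMD (solvation model based on density) continuum model of acetonitrile in place of the gas phase moves the barrier, counted from the reactant at its lowest located minimum, by 0.2 kcal/mol: the two values count as about the same.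

Now the geometry of the saddle point, which has a single imaginary frequency of 1070i cm-1. H6-C6 makes up 53% of the stretching of the three forming and breaking bonds in the imaginary mode, H6-O1 makes up 47% of the stretching of the three forming and breaking bonds in the imaginary mode, and S3-S8 makes up 0% of the stretching of the three forming and breaking bonds in the imaginary mode. The carbon-hydrogen bond starts with an H6-C6 distance of 1.10 Å at the reactant end of the path, and the optimised saddle point has an H6-C6 distance of 1.43 Å at the transition state. The new bond to oxygen stands there with an H6-O1 distance of 1.18 Å. The forecast of 1.35 Å for H6-O1 was 0.17 Å too long. Its final value is an H6-O1 distance of 0.99 Å at the product end of the path. The sulfur-sulfur bond opens with an S3-S8 distance of 2.20 Å at the reactant end of the path and reaches an S3-S8 distance of 2.57 Å at the transition state. The forecast of 2.60 Å for S3-S8 was 0.03 Å too long, which counts as a hit.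

Next comes the electron count on the atoms involved. The charges are IAO charges and the bond orders are of Wiberg's kind, in the IAO basis, at B3LYP-D3(BJ)/def2-SVP. The oxygen starts as O1 with a charge of -0.82 e at the reactant end of the path and stands as O1 with a charge of -0.64 e at the transition state. The migrating atom starts as H6 with a charge of 0.16 e at the reactant end of the path and stands as H6 with a charge of 0.25 e at the transition state. The sulfinyl sulfur starts as S8 with a charge of 0.86 e at the reactant end of the path and stands as S8 with a charge of 0.56 e at the transition state.

How far have the bonds come? The calculation assigns a bond order of 0.50 for H6-O1, a bond order of 0.39 for H6-C6 and a bond order of 0.41 for S3-S8. The carbon-sulfur link has a bond order of 1.42 for C6-S3. H6-O1 has made 61% of its change in bond order, H6-C6 has made 62% of its change in bond order, and S3-S8 has made 56% of its change in bond order. At the transition state, H6-C6 and H6-O1 are about equally far along, and along the path H6-C6 and H6-O1 change together. The three forming and breaking bonds have made 60% of their change in bond order on average at the transition state. The blind forecast that the transition state would be central holds: the saddle point is central.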